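The step `C=C(O[C:3](C)=[O:4])[CH:7](C)[OH:2]>>C=C(O[CH:3](C)[OH:4])[C:7](C)=[O:2]` has to make C3-H7 and O4-H2 and break C7-H7 and O2-H2: what is its barrier in two kinds of calculation, and what is to be allowed for on a next step of its class? A carbon-hydrogen bond forms, a hydrogen-oxygen bond forms, a carbon-hydrogen bond breaks, a hydrogen-oxygen bond breaks, a carbon-oxygen single bond becomes a double bond and a carbon-oxygen double bond becomes a single bond: this step and the other members of its class, steps that start from one molecule, taken from two public data sets and computed anew, share this pattern of bonds. The sorting looks at the changing bonds and at which of them share an atom, at nothing beyond in the molecule; the members hold up to 10 non-hydrogen atoms. The reactant is an open-chain acetate ester of an enol that also carries a secondary alcohol. Its alkene has a methylene end, and the other alkene carbon bears the ester oxygen and C7. C7 bears a methyl group, H7 and the hydroxyl oxygen O2, and O2 bears H2. Beyond the ester oxygen stands the acyl carbon C3, which bears a methyl group and the carbonyl oxygen O4. C3 and C7 are joined through two atoms, the ester oxygen and the substituted alkene carbon. At the saddle point the reacting atoms C3, O4, H2, O2, C7 and H7 form a ring of six atoms. C7-O2 rises to a double bond and C3-O4 drops to a single bond. The product holds a ketone and a hemiacetal carbon: C7 now bears the carbonyl oxygen O2, and C3 bears the former H7 and the hydroxyl oxygen O4, which carries the former H2. Electronic energies in the gas phase, barriers from the minimum at the reactant end of the path; both levels on geometries from B3LYP-D3(BJ)/def2-SVP. Between M06-2X/def2-TZVP and ωB97M-V/def2-TZVP this step's barrier moves by -1.2 kcal/mol: from 52.0 kcal/mol to 50.8 kcal/mol. Among the 80 steps of its class computed alike the median move is -0.9 kcal/mol; between -1.5 kcal/mol and -0.3 kcal/mol lie eight of ten: this step lies inside that span. The barrier at ωB97M-V/def2-TZVP of a next step computed alike is estimated by its barrier at M06-2X/def2-TZVP with the class's median added, give or take 0.6 kcal/mol: eight of ten or more of the counted steps lay inside. Left as it stands, this step's 52.0 kcal/mol at M06-2X/def2-TZVP lies 1.2 kcal/mol from its barrier at ωB97M-V/def2-TZVP; adding the median gives 51.1 kcal/mol and leaves 0.3 kcal/mol: within the allowance. The 80 steps counted include this step.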